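`COC[n:5]1[n:3][n:8][c:4](C(F)(F)F)[n:1]1`

Start with what sits where; you can read all of this from the drawing alone. The ring you see has five atoms, one carbon and four nitrogens. C4 carries the trifluoromethyl group. N5 carries the methoxymethyl group, and N1 stands between these two substituted atoms. N3 and N8 carry no group and sit side by side.

Here is the step as drawn: `COC[n:5]1[n:3][n:8][c:4](C(F)(F)F)[n:1]1>>COC[N-:5][N+:1]#[C:4]C(F)(F)F.[N:3]#[N:8]`.

As drawn, from left to right, this step is a loss of dinitrogen from a 2,5-disubstituted tetrazole to a nitrile imine.

Which bonds go? C4-N8 breaks and N5-N3 breaks. N3 and N8 leave as dinitrogen, while C4 stays joined to N1 and N1 stays joined to N5. On the right you see N3-N8 and C4-N1 drawn as triple bonds. You also see a negative charge on N5 and a positive charge on N1.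

What would you guess from these structures, with no calculation at hand? The forecaster reasoned that the trifluoromethyl group on C4 should withdraw electron density and push the barrier up somewhat. The forecaster thought the methoxymethyl group on N5 would be mostly a spectator. The forecaster expected the transition state to lie near the middle of the path with both ring bonds stretched. The forecaster mistook C4-N8 for the weaker of the two breaking bonds, which is in fact the nitrogen-nitrogen bond N5-N3, and so reasoned that C4-N8 would stretch first. The forecaster pictured a single transition state in one continuous stage with no pause at any intermediate-like region.

Now follow the path from the reactant end. Unless something else is named, an energy here is an electronic energy at B3LYP-D3(BJ)/def2-SVP in the gas phase, and a barrier is counted from the minimum at the reactant end of the path. The bond orders are of Wiberg's kind, in the IAO basis and the charges are IAO charges. Keep your eye on C4-N8 and N5-N3 at each point you meet. 1% into the stretch of the path in which the bonds change, the electronic energy at B3LYP-D3(BJ)/def2-SVP in the gas phase stands at 8.7 kcal/mol above the minimum at the reactant end of the path; C4-N8 is 1.36 Å long (bond order 1.31), N5-N3 is 1.43 Å long (1.18).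

Where does the transition state lie? The transition state lies at 62% of the stretch of the path in which the bonds change. The blind forecast that the transition state would be central does not hold: judged by how far the bond changes have come, the transition state is late.

How high is that saddle point? The calculation gives a 43.3 kcal/mol barrier in electronic energy above the minimum at the reactant end of the path at B3LYP-D3(BJ)/def2-SVP in the gas phase. Beside it stands a 50.9 kcal/mol barrier in electronic energy above the minimum at the reactant end of the path at ωB97M-V/def2-TZVP//B3LYP-D3(BJ)/def2-SVP in the gas phase. On the height, the blind forecast of 40.0 kcal/mol for the barrier in electronic energy above the minimum at the reactant end of the path at B3LYP-D3(BJ)/def2-SVP in the gas phase came out 3.3 kcal/mol too low.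

Do C4-N8 and N5-N3 change together, or one after the other? N5-N3 reaches half of its change at 30% of the stretch of the path in which the bonds change. C4-N8 reaches half of its change at 55% of that stretch. As to the sequence, the blind forecast that C4-N8 would change before N5-N3 along the path does not hold: along the path C4-N8 lags behind N5-N3.

And the shape of the whole path? The forecast that the path would run in one stage holds: the path runs in one stage.

Look once more at C4-N8 and N5-N3, now on the far side of the saddle point. 99% into the stretch of the path in which the bonds change, the electronic energy at B3LYP-D3(BJ)/def2-SVP in the gas phase stands at 31.8 kcal/mol above the minimum at the reactant end of the path; C4-N8 is 2.38 Å long (bond order 0.08), N5-N3 is 2.55 Å long (0.07).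

At 99% of that stretch the path is not yet at its end: the energy there lies 9.6 kcal/mol above the minimum at the product end of the path. The step has a reaction energy of 22.2 kcal/mol in electronic energy between the minima at the two ends of the path at B3LYP-D3(BJ)/def2-SVP in the gas phase.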